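On the board we have a three-membered ring of nitrogen, oxygen and a methylene carbon, and its ring nitrogen carries an amidine carbon with an amino group and an imine nitrogen that bears hydrogen. The product is a five-membered ring. `[H]/[N:9]=[C:6](\N)[N:1]1O[CH2:7]1>>N[C:6]1=[N:1]O[CH2:7][NH:9]1` As drawn, C7-N9 forms and C7-N1 breaks.

Reactant end of the path, transition state, product end: in that order, the Wiberg orders (IAO basis, at B3LYP-D3(BJ)/def2-SVP) of the bonds that change: C7-N9 0.01, 0.16, 1.00; C7-N1 0.99, 0.50, 0.03; N1-C6 0.99, 1.11, 1.67; C6-N9 1.77, 1.66, 1.06.

The methylene carbon C7 leaves the ring nitrogen and ends on the imine nitrogen, and in the calculation among the bonds that form or break the one furthest along at the transition state is C7-N1, which breaks, at 51% of its change in bond order; the one least far along is C7-N9, which forms, at 15%.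

Over the bonds that form or break (C7-N9 and C7-N1), and not over those that only change their order, the synchronicity at the transition state comes to 0.45; at 1 all of them would have gone through the same share of their change in bond order.

In e, and once more in the order reactant end of the path, transition state, product end, the labelled atoms bear these IAO charges, at B3LYP-D3(BJ)/def2-SVP: C7 0.06, 0.10, 0.05; N1 -0.12, -0.27, -0.22; C6 0.35, 0.35, 0.31; N9 -0.53, -0.56, -0.40.

N1 is the nitrogen of the three-membered ring, bonded to the ring oxygen, to the methylene carbon and to the amidine carbon C6; we find that on the way to the transition state N1 has become more negative by 0.15 e: the largest such shift among the labelled atoms.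

Signs left aside, there is more charge on the labelled atoms at the transition state than at the reactant end of the path or at the product end.

Two of the changing bonds end at N1, one to the methylene carbon and one to the amidine carbon. The Wiberg orders of an atom's own changing bonds, summed at the reactant end of the path, then at the transition state, then at the product end: N1 (C7-N1 and N1-C6): 1.98, 1.61, 1.70, with a value at the transition state that is neither its lowest nor its highest by as much as 0.10.

At the transition state the reacting atoms C7, N1, C6 and N9 form a ring of four atoms, and passing through it costs the molecule a 44.4 kcal/mol barrier in electronic energy above the minimum at the reactant end of the path at ωB97M-V/def2-TZVP//B3LYP-D3(BJ)/def2-SVP in the gas phase.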